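Two bonds change in `[nH]1c(c(=O)[nH]c2c1cc(C(=O)O)c[n:4]2)=O.c1c(ccc(F)c1)[CH2:9][Br:3]>>c1(=O)c([nH]c2[n+:4]([CH2:9]c3ccc(cc3)F)cc(C(O)=O)cc2[nH]1)=O.[Br-:3]`: N4-C9 forms and C9-Br3 breaks. The drawing shows a halide displacement at carbon by the ring nitrogen of a pyridine-type ring. The substrate is a two-ring system: a six-membered ring that holds N4 and bears the carboxylic acid, fused to a second six-membered ring with two nitrogens carrying hydrogen and two carbonyl groups. Its partner, the fluorobenzyl bromide, offers C9, the benzylic carbon that carries Br3. In the product N4 bears a formal positive charge and the fluorobenzyl group, and Br3 stands alone as bromide.

As a synthetic chemist I want one figure for this step, and a single saddle point offers several. How high does the barrier lie? Which kind of energy is being quoted, and from which zero does the count run?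

To put figures on these questions, energies are gas-phase electronic energy, counted from the separated molecules, if nothing else is said. The source of energies and coordinates is a neural network potential named OrbMol v2. The figure to begin with is a 33.4 kcal/mol barrier, in electronic energy, above the isolated molecules. A single initial conformer stands behind the barrier.

Now turn from bare electronic energy to free energy. The treatment of low modes after Grimme gives each vibration an entropy between that of a harmonic oscillator and that of a free rotor, closer to the rotor the softer the vibration, and leaves zero-point energy and enthalpy harmonic. Free energy (Grimme's treatment of low modes, 1 atm and 298 K) instead of electronic energy lifts the barrier from the isolated molecules by 14.4 kcal/mol. The saddle point then stands at a 47.8 kcal/mol barrier, in free energy, above the separated molecules.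

There is also the matter of where to put the zero. Two partners can be counted as separate molecules, or as one pair held together on the reactant side. Counting from the complex of the two partners instead of the separated molecules puts 6.5 kcal/mol on the electronic barrier. That same saddle point carries a 39.9 kcal/mol barrier, in electronic energy, above the complex of the two partners. Beside it stands a 41.5 kcal/mol barrier, in free energy, above the complex of both partners. The potential stands in for ωB97M-V in def2-TZVPD.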